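`CC[N-:5]/[N+:2](C)=[N:6]/C.Cl[C:3]#[CH:1]`

The ring in which the bonds change has five atoms: N5, N2 and N6 from one partner, C3 and C1 from the other. The reaction as drawn is `CC[N-:5]/[N+:2](C)=[N:6]/C.Cl[C:3]#[CH:1]>>CC[N:5]1[N:2](C)[N:6](C)[C:3](Cl)=[CH:1]1`. As drawn, from left to right, this step is a 1,3-dipolar cycloaddition of an azimine to an alkyne.

One partner, `CC[N-:5]/[N+:2](C)=[N:6]/C`, is a chain of three nitrogen atoms. N5 bears the ethyl group and the formal negative charge; N2, in the middle, bears a methyl group and the formal positive charge; N6, joined to N2 by a double bond, bears the other methyl group. The other partner, `[CH:1]#[C:3]Cl`, has a triple bond between C3, which bears the chlorine, and C1, which bears the hydrogen. Two bonds form, N6-C3 and N5-C1, so the two ends of the nitrogen chain are tied to the two carbons and the ring closes. In the ring of `CC[N:5]1[CH:1]=[C:3](Cl)[N:6](C)[N:2]1C`, N6-N2 drops to a single bond, N5 is bonded to C1, N6 to C3, C3-C1 stands as a double bond, and none of the three nitrogen atoms carries a formal charge. The chlorine stays on C3 and the ethyl group on N5.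

The drawing leaves open how high the barrier stands, where the transition state lies on the path, and how far the two new bonds have come there. One convention holds throughout: unless something else is named, an energy here is an electronic energy at B3LYP-D3(BJ)/def2-SVP in the gas phase, and a barrier is counted from the complex of the two partners. For the bonds, the charges are IAO charges and the bond orders are of Wiberg's kind, in the IAO basis.

Where on the path does the transition state lie? The transition state comes at 39% of the stretch of the path in which the bonds change. The atoms to watch are N6 and C3, and N5 and C1: at 39% of the stretch of the path in which the bonds change the electronic energy at B3LYP-D3(BJ)/def2-SVP in the gas phase is 16.7 kcal/mol above the complex of the two partners, with N6-C3 at 2.16 Å (bond order 0.32), N5-C1 at 2.21 Å (0.31).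

How high is the barrier at that point? The calculation gives a barrier of 16.7 kcal/mol in electronic energy above the complex of the two partners at B3LYP-D3(BJ)/def2-SVP in the gas phase. Beside it stands a barrier of 19.2 kcal/mol in electronic energy above the complex of the two partners at ωB97M-V/def2-TZVP//B3LYP-D3(BJ)/def2-SVP in the gas phase.

How far have the two forming bonds come at the transition state? The two forming bonds have made 30% of their change in bond order at the transition state, on average: by that measure (under 40% early, over 60% late) it is early; where it lies on the way, in per cent of the stretch, is another measure. Along the path the bonds change in one stage.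

Next on the path, the bonds to read are again N6-C3 and N5-C1. At 74% of the stretch of the path in which the bonds change the electronic energy at B3LYP-D3(BJ)/def2-SVP in the gas phase is 5.0 kcal/mol below the complex of the two partners, with N6-C3 at 1.75 Å (bond order 0.80), N5-C1 at 1.84 Å (0.76). At 74% of that stretch the path is not yet at its end: the energy there lies 44.1 kcal/mol above the minimum at the product end of the path. The step has a -49.1 kcal/mol reaction energy in electronic energy between the minima at the two ends of the path at B3LYP-D3(BJ)/def2-SVP in the gas phase.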